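I start at the reactant end, with the two molecules as drawn and no new bond between them. The step is `CC(=O)[N-:5][N+:1](C)=[CH2:8].C1COC([C:4]#[CH:6])O1>>CC(=O)[N:5]1[N:1](C)[CH2:8][C:4](C2OCCO2)=[CH:6]1`.

The step drawn here, read from left to right, is a 1,3-dipolar cycloaddition of an azomethine imine to an alkyne.

I take the left molecule, `[CH2:8]=[N+:1](C)[N-:5]C(C)=O`. N5 carries the negative charge and the acetyl group. N1 carries the positive charge and a methyl group. N1 is joined to N5 by a single bond and to C8 by a double bond. C8 is a methylene end. That settles the left side.

Now the right molecule, `[CH:6]#[C:4]C1OCCO1`. C4 and C6 share a triple bond. C6 is the terminal carbon and bears a hydrogen. This molecule holds a five-membered ring with two oxygen atoms. The carbon between those two oxygens is bonded to C4. That settles the right side.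

I will follow the bonds by number as well, and bond orders are Wiberg bond orders in the IAO basis. Two bonds must form, C8-C4 and N5-C6. The drawn product, `CC(=O)[N:5]1[CH:6]=[C:4](C2OCCO2)[CH2:8][N:1]1C`, holds a new five-membered ring. That ring runs through N5, N1, C8, C4 and C6. The double bond C8-N1 drops to a single bond. The triple bond C4-C6 drops to a double bond, and it stays inside the new ring. The ring with the two oxygens stays on C4, and C6 keeps its hydrogen. The formal charges on N1 and N5 are gone in the drawing.

The structures take me this far. The rest I take from the calculation, and energies are given in electronic energy at B3LYP-D3(BJ)/def2-SVP in the gas phase and a barrier is counted from the complex of the two partners, unless something else is named.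

Where does the transition state lie?

36% of the stretch of the path in which the bonds change lies before the transition state.

I look at C8-C4 and N5-C6 there. The point at 36% of the stretch of the path in which the bonds change has an electronic energy at B3LYP-D3(BJ)/def2-SVP in the gas phase of 9.1 kcal/mol above the complex of the two partners, with 2.29 Å for C8-C4 (bond order 0.27), 2.27 Å for N5-C6 (0.26).

How high is the barrier?

The calculation gives a 9.1 kcal/mol barrier above the complex of the two partners, in electronic energy at B3LYP-D3(BJ)/def2-SVP in the gas phase. Beside it stands a 12.6 kcal/mol barrier above the complex of the two partners, in electronic energy at ωB97M-V/def2-TZVP//B3LYP-D3(BJ)/def2-SVP in the gas phase.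

How far have the two forming bonds come at the transition state?

At the transition state the two forming bonds stand, on average, at 24% of their change in bond order; under 40% counts as early and over 60% as late, so it is early; the per cent of the stretch measures something else, the place on the way. Along the path the bonds change in one stage.

Then I read C8-C4 and N5-C6 again, on the product side of the barrier. The point at 97% of the stretch of the path in which the bonds change has an electronic energy at B3LYP-D3(BJ)/def2-SVP in the gas phase of 39.7 kcal/mol below the complex of the two partners, with 1.54 Å for C8-C4 (bond order 0.96), 1.52 Å for N5-C6 (1.00).

The path goes on beyond the point at 97% of that stretch: the energy there is still 23.1 kcal/mol above the minimum at the product end of the path. For the whole step the calculation finds a -62.8 kcal/mol reaction energy between the minima at the two ends of the path, in electronic energy at B3LYP-D3(BJ)/def2-SVP in the gas phase.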